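Let us write the step on the board: `CO[c:7]1[cH:6][cH:3]c(=O)o[cH:8]1.CO[C:2]#[C:5]C>>CO[C:7]1=[CH:6][C@@H:3]2C(=O)O[C@H:8]1[C:5](C)=[C:2]2OC`. We look at the reacting atoms in turn. In the six-membered ring on the left, C3 sits next to the carbonyl carbon and C8 sits next to the ring oxygen. C7 is bonded to C8 and carries a methoxy group. On the triple bond, C2 carries a methoxy group and C5 carries a methyl group. Two bonds form, C3-C2 and C8-C5.

As drawn, from left to right, this step is a Diels-Alder reaction of a 2-pyrone with an alkyne.

From these structures, the forecaster reasoned that the ring carbonyl would pull density out of the pyrone. The methoxy group on the alkyne should make the triple bond nucleophilic, and that pairing should bring the barrier down. The methoxy group on C7 was thought to feed density back into the diene. For the reaction energy, the forecaster reasoned that making two sigma bonds from two pi bonds should release a great deal. The forecaster expected the lost cyclic delocalization and the bridged product to take some of that back.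

For the energies that come next, unless something else is named, an energy here is an electronic energy at ωB97M-V/def2-TZVP on geometries from B3LYP-D3(BJ)/def2-SVP in the gas phase, and a barrier is counted from the separated molecules. The climb to the saddle point comes out as a 22.4 kcal/mol barrier in electronic energy above the separated molecules at ωB97M-V/def2-TZVP//B3LYP-D3(BJ)/def2-SVP in the gas phase. The blind forecast of 27.0 kcal/mol for the barrier in electronic energy above the separated molecules at ωB97M-V/def2-TZVP//B3LYP-D3(BJ)/def2-SVP in the gas phase came out 4.6 kcal/mol too high.

Now we walk through the kinds of energy. With zero-point energy included, the calculation has a 23.2 kcal/mol barrier in electronic energy with zero-point energy above the separated molecules at ωB97M-V/def2-TZVP//B3LYP-D3(BJ)/def2-SVP in the gas phase. Enthalpy comes next, with a 22.7 kcal/mol barrier in enthalpy above the separated molecules at ωB97M-V/def2-TZVP//B3LYP-D3(BJ)/def2-SVP in the gas phase.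

The free energy of activation is the free-energy difference between the saddle point and the separated molecules, the quantity that enters the rate constant of the step. The harmonic treatment gives a 36.7 kcal/mol barrier in free energy (harmonic, 1 atm) above the separated molecules at ωB97M-V/def2-TZVP//B3LYP-D3(BJ)/def2-SVP in the gas phase. Treating the low modes after Grimme, we write down a 37.0 kcal/mol barrier in free energy (low modes after Grimme, 1 atm) above the separated molecules at ωB97M-V/def2-TZVP//B3LYP-D3(BJ)/def2-SVP in the gas phase. Changing the standard state leads to a 34.9 kcal/mol barrier in free energy (harmonic, 1 M) above the separated molecules at ωB97M-V/def2-TZVP//B3LYP-D3(BJ)/def2-SVP in the gas phase. The same change with the low modes after Grimme leads to a 35.1 kcal/mol barrier in free energy (low modes after Grimme, 1 M) above the separated molecules at ωB97M-V/def2-TZVP//B3LYP-D3(BJ)/def2-SVP in the gas phase.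

Now the level of theory. On the geometries optimised at B3LYP-D3(BJ)/def2-SVP, the saddle point's and those of the minima on both sides, the barrier in electronic energy above the separated molecules in the gas phase comes to 18.3 kcal/mol at B3LYP-D3(BJ)/def2-SVP, 16.5 kcal/mol at PBE0-D3(BJ)/def2-SVP, 18.9 kcal/mol at PBE0-D3(BJ)/def2-TZVP, 25.5 kcal/mol at ωB97X-D/def2-TZVP and 22.4 kcal/mol at ωB97M-V/def2-TZVP. Taking the shifts one at a time, going from B3LYP-D3(BJ)/def2-SVP to PBE0-D3(BJ)/def2-SVP//B3LYP-D3(BJ)/def2-SVP, in electronic energy in the gas phase, lowers the barrier, counted from the separated molecules, by 1.8 kcal/mol. Then going from B3LYP-D3(BJ)/def2-SVP to PBE0-D3(BJ)/def2-TZVP//B3LYP-D3(BJ)/def2-SVP, in electronic energy in the gas phase, moves the barrier, counted from the separated molecules, by 0.6 kcal/mol, which counts as about the same. Finally, going from B3LYP-D3(BJ)/def2-SVP to ωB97X-D/def2-TZVP//B3LYP-D3(BJ)/def2-SVP, in electronic energy in the gas phase, raises the barrier, counted from the separated molecules, by 7.2 kcal/mol.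

The continuum models come last. Going from the gas phase to a conductor-like polarizable continuum model of acetonitrile at B3LYP-D3(BJ)/def2-SVP, in electronic energy, moves the barrier, counted from the separated molecules, by 0.9 kcal/mol, which counts as about the same, and going from the gas phase to the SMD (solvation model based on density) continuum model of acetonitrile at B3LYP-D3(BJ)/def2-SVP, in electronic energy, moves the barrier, counted from the separated molecules, by 0.8 kcal/mol, which counts as about the same. Going from the gas phase to a conductor-like polarizable continuum model of toluene at B3LYP-D3(BJ)/def2-SVP, in electronic energy, moves the barrier, counted from the separated molecules, by 0.5 kcal/mol, which counts as about the same, and going from the gas phase to the SMD (solvation model based on density) continuum model of toluene at B3LYP-D3(BJ)/def2-SVP, in electronic energy, moves the barrier, counted from the separated molecules, by 0.7 kcal/mol, which counts as about the same.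

That leaves where the step leads. The path ends with a reaction energy of -48.2 kcal/mol in electronic energy between the minima at the two ends of the path at ωB97M-V/def2-TZVP//B3LYP-D3(BJ)/def2-SVP in the gas phase. We also note a reaction energy of -41.5 kcal/mol in electronic energy between the minima at the two ends of the path at B3LYP-D3(BJ)/def2-SVP in the gas phase. The separate molecules show a reaction energy of -51.7 kcal/mol in electronic energy between the separate, relaxed molecules of the two sides at ωB97M-V/def2-TZVP//B3LYP-D3(BJ)/def2-SVP in the gas phase. The blind forecast of -23.0 kcal/mol for the reaction energy in electronic energy between the separate, relaxed molecules of the two sides at ωB97M-V/def2-TZVP//B3LYP-D3(BJ)/def2-SVP in the gas phase came out 28.7 kcal/mol too high.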